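`CC(=O)[N-:4][N+:5](C)=[CH2:8].COC[C:6]#[CH:3]`

Two bonds have to be made here, C8-C3 and N4-C6. No bond of either partner is cut outright. The partners are `CC(=O)[N-:4][N+:5](C)=[CH2:8]` and `COC[C:6]#[CH:3]`, and what they give is `COC[C:6]1=[CH:3][CH2:8][N:5](C)[N:4]1C(C)=O`.

What do the drawings say of the reacting atoms? In the three-atom unit, C8 is a methylene end doubly bonded to N5, which carries a methyl group and a formal positive charge. N4 is the neighbour of N5, bears the formal negative charge and holds the acetyl group. In the alkyne, C3 is the terminal carbon with its hydrogen, and C6 is the inner carbon, which bears the methoxymethyl group.

What becomes of the bonds that stay? C8-N5 drops to a single bond. In the alkyne, the triple bond C3-C6 is drawn as a double bond in the product. The product holds a five-membered ring made up of C8, N5, N4, C6 and C3.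

Three things are open. Where on the path does the transition state lie? How high is it? Do the two new bonds change in one stroke, or one after the other?

Two conventions are needed for what comes: by bond order is meant the Wiberg bond order in the IAO basis, by charge the IAO charge; and unless something else is named, an energy here is an electronic energy at B3LYP-D3(BJ)/def2-SVP in the gas phase, and a barrier is counted from the complex of the two partners.

Where do the four ends stand at the reactant end of the path? The things to look at are the two gaps between the partners, methylene carbon to terminal carbon and acyl-bearing nitrogen to inner carbon. In the calculation, 2% into the stretch of the path in which the bonds change, the electronic energy at B3LYP-D3(BJ)/def2-SVP in the gas phase stands at 3.8 kcal/mol above the complex of the two partners; C8-C3 is 2.70 Å long (bond order 0.06), N4-C6 is 2.71 Å long (0.05).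

Where is the top? On the computed path, the transition state lies at 34% of the stretch of the path in which the bonds change. Going by the progress of the bonds, judged by how far the bond changes have come, the transition state is early.

How high is that top? At the level of the geometry the saddle point carries a barrier of 9.2 kcal/mol in electronic energy above the complex of the two partners at B3LYP-D3(BJ)/def2-SVP in the gas phase. A second treatment on the same geometry yields a barrier of 12.6 kcal/mol in electronic energy above the complex of the two partners at ωB97M-V/def2-TZVP//B3LYP-D3(BJ)/def2-SVP in the gas phase.

What do the two gaps look like on the product side of the top? The same two distances and their bond orders are the things to read again, set side by side. There, 49% into the stretch of the path in which the bonds change, the electronic energy at B3LYP-D3(BJ)/def2-SVP in the gas phase stands at 4.4 kcal/mol above the complex of the two partners; C8-C3 is 1.87 Å long (bond order 0.65), N4-C6 is 2.29 Å long (0.38).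

Does the path pause anywhere between the partners and the ring? According to the computed profile, the path runs in one stage.

That leaves the question of sequence between the carbon-carbon bond and the nitrogen-carbon bond. Each has a mark on the path at which it can be located: C8-C3 is half changed at 42% of the stretch of the path in which the bonds change, and N4-C6 is half changed at 62% of that stretch. As for the sequence, along the path N4-C6 lags behind C8-C3.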